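Look at what sits on the reacting atoms in `C[C:2](C#N)=[N+:9]=[N-:6].C1CC[C:7](=[S:5])C1>>C[C@@:2]1(C#N)[N:9]=[N:6][C:7]2(CCCC2)[S:5]1`. The step drawn here, read from left to right, is a 1,3-dipolar cycloaddition of a diazo compound to a thiocarbonyl group. The diazo carbon, C2, carries a methyl group and a cyano group, and its third neighbour is N9, the inner nitrogen of the diazo group, drawn with the plus charge. N6 is the outer nitrogen, drawn with the minus charge, and it bears nothing else. The other molecule is a cyclopentane ring with sulfur on one ring carbon: C7 has two ring methylene groups as neighbours and is double-bonded to S5. Two bonds form, C2-S5 and N6-C7. C2-N9 drops to a single bond, and S5-C7 drops to a single bond. The product, `C[C@@:2]1(C#N)[N:9]=[N:6][C:7]2(CCCC2)[S:5]1`, carries no formal charges, and its new five-membered ring runs through C2, N9, N6, C7 and S5. C7 belongs to both rings of the product. C2 has four different groups on it, methyl, cyano, N9 and S5, and the drawing gives it one configuration. Barriers are heights above the separated molecules; one level serves throughout, B3LYP-D3(BJ)/def2-SVP, and the energies are electronic; nothing was optimised in a solvent model: the gas-phase geometries are kept, and the energy in such a model is computed on them as they are. This step's barrier is 8.0 kcal/mol in a conductor-like polarizable continuum model of acetonitrile and 7.9 kcal/mol in the SMD (solvation model based on density) continuum model of acetonitrile; that makes a shift of -0.1 kcal/mol. In the class as counted, 48 steps, the shift of the barrier has -0.6 kcal/mol as its median and -0.9 kcal/mol to -0.1 kcal/mol as the span of eight in ten; this step belongs to those counted and lies at the upper edge of that span. Turning to a further step of this class, take 0.6 kcal/mol off its barrier in the conductor-like model of acetonitrile to estimate the one in the SMD model of acetonitrile, plus or minus 0.5 kcal/mol, the span's greatest distance from the median; the margin takes up the spread of the shift: how near a continuum model comes to a real solvent is another matter; more than half of the median shift is margin here (0.5 kcal/mol of 0.6 kcal/mol): the direction carries to a further step, the size much less so. Carried out on this step, the rule gives 8.0 kcal/mol less 0.6 kcal/mol, that is 7.4 kcal/mol; computed in the SMD model of acetonitrile, the barrier is 7.9 kcal/mol, and that leaves 0.5 kcal/mol, inside the margin; without the 0.6 kcal/mol of the rule the gap is 0.1 kcal/mol, the smaller of the two: here the 0.6 kcal/mol takes the estimate further off.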